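Take the step as drawn, `O=[C:3]=[CH:8]Br.COC(=O)OC[CH:7]=[O:4]>>COC(=O)OC[C@@H:7]1[C@@H:8](Br)[C:3](=O)[O:4]1`, and read off what sits on each reacting atom. In bromoketene, `O=[C:3]=[CH:8]Br`, C3 is the central carbon: it carries the carbonyl oxygen and has a double bond to C8. C8 carries the bromine and one hydrogen. In the aldehyde, `COC(=O)OC[CH:7]=[O:4]`, C7 is the carbonyl carbon, with O4 as its double-bonded oxygen and one hydrogen of its own. Next to C7 stands a methylene group, and that methylene links through an oxygen to a methyl carbonate. No atom on either side is drawn with a formal charge.

Now the product, `COC(=O)OC[C@H:7]1[O:4][C:3](=O)[C@@H:8]1Br`. It holds a four-membered ring, a lactone. Going round that ring one meets C7, C8, C3 and O4, and then C7 again. So each starting material supplies two ring atoms. C8 has become bonded to C7, and C3 has become bonded to O4, which makes two new bonds. C3 keeps its oxygen outside the ring, now as the lactone carbonyl. The bromine stays on C8, the carbonate chain stays on C7, and none of the bonds inside that chain changes. As drawn, C7 and C8 are both stereocentres in the product. How high is the barrier to this step?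

No structure was relaxed in a solvent: each number there rests on single points at the gas-phase geometries and is set against the gas phase; energies are electronic, at B3LYP-D3(BJ)/def2-SVP, the barrier counted from the complex of the two partners; 0.5 kcal/mol or less counts as about the same. The calculation gives this step a barrier of 21.0 kcal/mol in the gas phase. For acetonitrile, the conductor-like model lowers the barrier by 0.3 kcal/mol; SMD lowers it by 1.3 kcal/mol: the first counts as about the same as in the gas phase. The ring atoms C7 and C8 each keep their hydrogen from start to finish. For toluene, the conductor-like model lowers the barrier by 0.2 kcal/mol; SMD lowers it by 0.8 kcal/mol: the first counts as about the same as in the gas phase. Between the two solvents in the conductor-like model the barrier differs by 0.1 kcal/mol, which counts as about the same. The charges are IAO charges. The labelled atoms are C3, the central carbon of the ketene, C8, the carbon bearing the bromine, C7, the aldehyde carbon, and O4, the aldehyde oxygen: C8-C7 forms, C3-O4 forms, C8-C3 drops to a single bond and C7-O4 drops to a single bond. At the transition state the labelled atoms bear about as much charge, signs aside, as at the reactant end of the path. In every 100 steps computed alike whose labelled atoms bear about as much charge, signs aside, at the transition state, acetonitrile in the conductor-like model lowers the barrier in 48, raises it in 17 and leaves it about the same in 35: this step belongs to the 35 with about the same barrier; in SMD acetonitrile lowers this step's barrier.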